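`Fc1ccc([C:5]#[N+:8][O-:6])cc1.C/[CH:7]=[CH:1]/C=O`

How high is the barrier of this step, and how far does that number differ from one surrounding to another?

The ring to start from is the one that the reacting atoms form at the saddle point, five atoms in all, C5, N8, O6, C1 and C7, in the reaction `Fc1ccc([C:5]#[N+:8][O-:6])cc1.C/[CH:7]=[CH:1]/C=O>>C[C@@H:7]1[C:5](c2ccc(F)cc2)=[N:8][O:6][C@H:1]1C=O`. Let us walk round it atom by atom.

Three of these atoms come from the nitrile oxide `[O-:6][N+:8]#[C:5]c1ccc(F)cc1`. C5 bears the fluorophenyl ring and is triple-bonded to N8. N8 carries a formal positive charge, and O6, bonded to N8, carries a formal negative one. The other two atoms come from the unsaturated aldehyde `C/[CH:7]=[CH:1]/C=O`. C7 bears the methyl group, C1 bears the formyl group, and a double bond joins C7 to C1.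

Now look at the ends of each partner. The nitrile oxide presents C5 at one end and O6 at the other, with N8 between them. The aldehyde presents C7 and C1. In the product `C[C@@H:7]1[C:5](c2ccc(F)cc2)=[N:8][O:6][C@H:1]1C=O`, two new bonds stand: C5-C7 forms and O6-C1 forms. C5 is thus joined to the carbon with the methyl group, and O6 to the carbon with the formyl group. C5-N8 drops to a double bond, and C7-C1 drops to a single bond. O6-N8 is drawn as a single bond on both sides of the arrow, and the formal charges on N8 and O6 are gone in the product. The formyl group stays outside the ring on C1, and its carbon-oxygen double bond is drawn unchanged. The product is drawn with a defined configuration at C7 and at C1.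

At the saddle point the formyl group is s-cis to the reacting C7-C1 double bond, and the complex of the two partners stands on the reactant side of that saddle point. That gives us the height to ask about.

Energies are electronic, at B3LYP-D3(BJ)/def2-SVP; the barrier is counted from the complex of the two partners; each number in a solvent rests on single points at the gas-phase geometries and is set against the gas phase; 0.5 kcal/mol or less counts as about the same. For this step the calculation arrives at a barrier of 16.4 kcal/mol in the gas phase. Acetonitrile lowers the barrier by 1.2 kcal/mol in the conductor-like model and lowers it by 1.0 kcal/mol in SMD. Toluene lowers the barrier by 0.7 kcal/mol in the conductor-like model and lowers it by 0.1 kcal/mol in SMD: the second counts as about the same as in the gas phase. Between the two solvents in the conductor-like model the barrier differs by 0.5 kcal/mol, which counts as about the same. The charges are IAO charges. The labelled atoms are C5, N8 and O6 of the nitrile oxide and C7 and C1 of the aldehyde's carbon chain, and at them C5-C7 and O6-C1 form, C5-N8 drops to a double bond and C7-C1 drops to a single bond. At the transition state the labelled atoms bear 0.13 e less charge, signs aside, than at the reactant end of the path. Of every 100 steps computed alike whose labelled atoms bear over 0.10 e less charge, signs aside, at the transition state, acetonitrile in the conductor-like model lowers the barrier in 31, leaves it about the same in 38 and raises it in 31: this step is one of the 31 with the lower barrier; in SMD acetonitrile lowers this step's barrier.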